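What breaks in this ring, and what stands on each side of the arrow?

Take the groups at the reacting atoms from the drawing, `CC(=O)OC[C:3]1=[CH:1][C@H:6](C)[S:2](=O)(=O)[CH2:7]1>>CC(=O)OC[C:3](/[CH:1]=[CH:6]/C)=[CH2:7].O=[S:2]=O`. S2 carries two oxygens, C6 carries a methyl group and one hydrogen, and C7 is a methylene carbon. C3, the ring neighbour of C7, bears a methylene group that ends in an acetate ester, and C1, the ring neighbour of C6, bears one hydrogen. As drawn, from left to right, this step is a cheletropic loss of sulfur dioxide from a 3-sulfolene to a diene.

The left side is a single molecule. Its ring has five atoms, four of carbon and one of sulfur, and holds one carbon-carbon double bond. The right side is two molecules, the open-chain diene `[CH2:7]=[C:3](/[CH:1]=[CH:6]/C)COC(C)=O` and sulfur dioxide `O=[S:2]=O`. The two bonds that break are C6-S2 and C7-S2, the two links from sulfur to ring carbon. No pair of atoms gains a bond that it lacked on the left. C1-C6 rises to a double bond, C3-C7 rises to a double bond, and C1-C3 drops to a single bond. The four carbons C7, C3, C1 and C6 are the chain of the diene, with the methylene carbon C7 at one end and the methyl-bearing C6 at the other. C6 is a stereocentre on the left and an alkene carbon on the right, and the drawing gives the C1-C6 double bond as trans, with the methyl group and C3 on opposite sides.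

In this class one molecule becomes two; the two reaction energies told here are taken between the separate, relaxed molecules of the two sides, as the product side's energy less the reactant side's; the geometries, the harmonic frequencies and the energies all come from one level, B3LYP-D3(BJ)/def2-SVP in the gas phase. In electronic energy the reaction energy is 8.8 kcal/mol, with zero-point energy 5.1 kcal/mol: this step's correction comes to -3.7 kcal/mol. Every vibration keeps some energy even at absolute zero, its zero-point energy; where one molecule splits, some of its vibrations turn into translation and rotation of the two parts, which takes from the product side's zero-point energy. Over all 8,144 computed steps in which one molecule becomes two, whatever their class, none larger than 24 non-hydrogen atoms, the middle one of the corrections is -3.8 kcal/mol; four in five stay between -5.0 kcal/mol and -2.4 kcal/mol; without a class to go by, the estimate is the electronic reaction energy less 3.8 kcal/mol, give or take 1.4 kcal/mol. -3.5 kcal/mol is the median correction of 493 counted steps of this one class; four in five of them lie from -3.8 kcal/mol to -3.2 kcal/mol; this step's own correction lies inside that range. To estimate the reaction energy with zero-point energy of a further step of this class, take 3.5 kcal/mol off its electronic reaction energy and allow 0.3 kcal/mol, that range's farthest reach from its median; what the margin covers is the correction's spread, not the error of a reaction energy. On this step the coarser rule gives 5.0 kcal/mol against 5.1 kcal/mol computed: 0.1 kcal/mol apart, inside the coarser rule's margin of 1.4 kcal/mol. The class's rule yields 8.8 kcal/mol less 3.5 kcal/mol, that is 5.3 kcal/mol, and leaves 0.2 kcal/mol to the computed 5.1 kcal/mol: inside the class's margin of 0.3 kcal/mol; on this step the rule by the count of molecules is the closer of the two. On the same geometries the more reliable ωB97M-V/def2-TZVP gives this step an electronic reaction energy of +17.7 kcal/mol.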